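`[RhH2+:6]<-1<-2(<-[P:1](CC[P:3]1(C)C)(C)C)(<-[OH]C)<-[CH:4](CC(/C=C1\[C@@H](CCC1=O)C(C)=C)(C)C)=[CH2:5]2`

The organic partner is a five-membered ring ketone with an exocyclic alkene beside the carbonyl and an isopropenyl group on the ring carbon at the far side of that alkene, and its side chain ends in the alkene C4-C5, which lies side-on on Rh6. You asked what it costs H6 to reach C5. Here is the step: `[RhH2+:6]<-1<-2(<-[P:1](CC[P:3]1(C)C)(C)C)(<-[OH]C)<-[CH:4](CC(/C=C1\[C@@H](CCC1=O)C(C)=C)(C)C)=[CH2:5]2>>[RhH+:6]<-1(<-[OH]C)([C@@H:4](CC(C)(/C=C2/C(=O)CC[C@H]2C(C)=C)C)[CH3:5])<-[P:3](C)(C)CC[P:1]1(C)C`

What happens here is a hydride shift from a cationic rhodium dihydride to the end carbon of a bound alkene. The ligands of Rh6 at the start include bis(dimethylphosphino)ethane and methanol, and Rh6 also holds the alkene and a further hydrogen beside H6. The source of both geometries and energies is OrbMol v2, which is a neural network potential.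

Working from the structures, the kind of step and a remark on the starting form, with no number in hand, the forecaster read the metal as a cationic rhodium centre carrying a strongly donating chelating diphosphine, a weakly held methanol and a further hydride that stays in place. The forecaster judged the alkene already aligned with Rh6-H6, needing only a little rotation and slippage, and looked for a low barrier to this migration through a ring of metal, hydrogen and the alkene carbons. The positive charge seemed to make the alkene electrophilic, and H6, with a strong donor across from it or beside it, seemed hydridic and labile, and the forecaster took both as signs of a quick transfer. Against that, the forecaster weighed the metal sliding onto the substituted carbon C4, a secondary centre beside a chain with a quaternary carbon, where crowding against the phosphine methyl groups and partial positive charge at C4 were each thought to add a little cost. The vacant site opened by insertion was thought to be only partly repaid by an agostic contact from the new methyl group, forming late on the path, and the distant enone was given no direct role. The forecaster therefore settled on a modest barrier and an early to intermediate saddle point, with H6 bridging yet firmly on the metal and the new bond to C5 still long.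

Now set that forecast beside the calculation, starting with the energies. OrbMol v2 was fitted to ωB97M-V/def2-TZVPD, and a small network taught at this level on like steps corrected the electronic energies. The whole holds a single positive charge in all, and the counterion was left out, and zero-point energy is not part of the electronic energies, while a hydrogen moves in this step. The scale is gas-phase electronic energy, from the first minimum. The computation yields an activation barrier of 5.6 kcal/mol. One initial conformer underlies the barrier. For the barrier the forecast stood at 7.5 kcal/mol, 1.9 kcal/mol too high. End minus start is 0.8 kcal/mol, too little to call one the lower. Forms with the ligands rearranged were not computed.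

Now turn to the bonds around the metal, point by point. The alkene starts lined up with the bond from Rh6 to H6, so no turn is in the barrier. The angle C4-Rh6-H6 reads about 80° at the top of the barrier, against about 105° in the starting form and 70° in the final form. In the starting form Rh6-H6 is 1.58 Å, at the top of the barrier 1.63 Å, in the final form 1.83 Å. For Rh6-H6 in the transition structure the forecast stood at 1.70 Å, 0.07 Å too long. No length is given for C5-H6 at the transition state, where the method is less certain. In the final form C5-H6 measures 1.19 Å. Rh6-C5 is 2.28 Å in the starting form, 2.24 Å at the top of the barrier and 2.31 Å in the final form. C5-H6 forms, and Rh6-H6 and Rh6-C5 pass into an agostic contact.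

Next come the alkene carbons and the phosphorus atoms. In the starting form C4-C5 is 1.37 Å, at the top of the barrier 1.42 Å, in the final form 1.49 Å. Rh6-C4 runs from 2.15 Å at the top of the barrier to 2.06 Å in the final form. Rh6-P3 moves from 2.39 Å through 2.33 Å at the top of the barrier to 2.25 Å. Rh6-P1 reads 2.30 Å at the top of the barrier, against 2.25 Å in the starting form and 2.36 Å in the final form. The drawing leaves it out, but at the end H6 and C5 are still held by Rh6, an agostic contact.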